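What did the forecaster have in front of it? Two drawn molecules, the list of bonds that change, and the question. No energy, no length, no bond order. I start from the same place.

I name the players. Partner A is `[CH2:6]=[CH:7][CH2:1][B:3](OC)OC`, which bears C1, B3, C6 and C7, and partner B is `[O:9]=[CH:4]C(F)(F)F`, which bears C4 and O9. The whole change reads `CO[B:3](OC)[CH2:1][CH:7]=[CH2:6].FC(F)(F)[CH:4]=[O:9]>>CO[B:3](OC)[O:9][C@@H:4](C(F)(F)F)[CH2:6][CH:7]=[CH2:1]`. I walk through it atom by atom. C6-C4 forms. B3-O9 forms. C1-B3 breaks. The double bond drawn at C6-C7 drops to a single bond. C7-C1 rises to a double bond. O9-C4 drops to a single bond. B3, C1, C7, C6, C4 and O9 are the reacting atoms, and at the transition state they form a ring of six, a chair.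

Now the forecast. The forecaster reasoned that the trifluoromethyl group pulls electron density away from the carbonyl carbon. It reasoned that C4 should then be a willing acceptor for the allyl terminus. The forecaster thought that the two methoxy groups on boron would feed its empty orbital and temper its acidity somewhat. It reasoned that an activated aldehyde and a small boron ester should make the step easy, so it expected a low barrier. The forecaster argued that two new bonds would replace the carbon-boron bond and the carbonyl pi bond, and that the step should release a great deal of energy. From that it expected an early transition state. The new carbon-carbon contact should still be long there, and the carbon-boron bond should be stretched only somewhat from its normal length.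

I turn to the calculation, geometry before energy. I take the carbon-carbon contact. The optimised saddle point has C6-C4 measuring 2.39 Å at the transition state, against C6-C4 measuring 1.54 Å at the product end of the path. On this distance, the blind forecast of 2.25 Å for C6-C4 at the transition state came out 0.14 Å too short, which counts as a hit.

Then the bond that has to go. I find C1-B3 measuring 1.59 Å at the reactant end of the path, and then C1-B3 measuring 1.68 Å at the transition state. The forecast of 1.72 Å for C1-B3 came out 0.04 Å too long, which counts as a hit.

The boron-oxygen contact is left. The computed structure shows B3-O9 measuring 1.76 Å, and the path ends with B3-O9 measuring 1.37 Å at the product end of the path.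

Lengths alone tell me where the atoms are. How far have the bonds come? I need a convention for that: the bond orders are of Wiberg's kind, in the IAO basis and the charges are IAO charges, at B3LYP-D3(BJ)/def2-SVP. With it, C6-C4 stands at 22% of its change in bond order at the transition state. Next, B3-O9 stands at 41% of its change in bond order. And C1-B3 stands at 18% of its change in bond order. One more statement belongs here: at the transition state, B3-O9 is further along than C1-B3. Over all of them, the three forming and breaking bonds have made 27% of their change in bond order on average at the transition state. As to where the saddle point lies, the blind forecast that the transition state would be early holds: the saddle point is early.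

What moves at the saddle point? The structure carries a single imaginary frequency of 294i cm-1. Within that motion, of the stretching of the three forming and breaking bonds in the imaginary mode, B3-O9 makes up 54%, and of the stretching of the three forming and breaking bonds in the imaginary mode, C6-C4 makes up 41%.

Now the energies. I fix the convention once: energies are given in electronic energy at ωB97M-V/def2-TZVP//B3LYP-D3(BJ)/def2-SVP in the gas phase, unless something else is named, and a barrier is counted from the separated molecules. I ask for the end of the path before the top. The calculation gives a reaction energy of -54.5 kcal/mol in electronic energy between the separate, relaxed molecules of the two sides at ωB97M-V/def2-TZVP//B3LYP-D3(BJ)/def2-SVP in the gas phase.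

What does the climb consist of? I split it between the two molecules. The 19.5 kcal/mol of electronic energy to distort partner A, the 5.7 kcal/mol of electronic energy to distort partner B and the electronic interaction energy of -27.9 kcal/mol between them add up to the barrier of -2.7 kcal/mol in electronic energy above the separated molecules at B3LYP-D3(BJ)/def2-SVP in the gas phase.

That was the level of the geometry. The barrier that I commit to is the other one. The single-point energies yield a barrier in electronic energy above the separated molecules at ωB97M-V/def2-TZVP//B3LYP-D3(BJ)/def2-SVP in the gas phase that comes to 3.0 kcal/mol. On the height of the step, the blind forecast of 10.0 kcal/mol for the barrier in electronic energy above the separated molecules at ωB97M-V/def2-TZVP//B3LYP-D3(BJ)/def2-SVP in the gas phase came out 7.0 kcal/mol too high.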